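The question: for `CC(=O)[C:4](C)=[N+:2]=[N-:1].CC(=O)OC[C:6]#[C:9]C>>CC(=O)OC[C:6]1=[C:9](C)[N:1]=[N:2][C@@:4]1(C)C(C)=O`, how high is the barrier, how long are the two forming bonds at the transition state, and where on the path does the saddle point sit?

The forecaster saw the structures and the bonds that change, and it saw no number of the calculation. As drawn, from left to right, this step is a 1,3-dipolar cycloaddition of a diazo compound to an alkyne. Partner A is `CC(=O)[C:4](C)=[N+:2]=[N-:1]`, which bears N1, N2 and C4, and partner B is `C[C:9]#[C:6]COC(C)=O`, which bears C6 and C9. C4 carries a methyl group and an acetyl group, C6 carries an acetoxymethyl group, and C9 carries a methyl group. Two bonds form, C4-C6 and N1-C9, and a five-membered ring closes.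

The forecaster reasoned that the acetyl group on C4 would draw electron density from the dipole and make it a weaker nucleophile. It judged the alkyne to be an unactivated internal one. The forecaster concluded that neither partner would be strongly polarized, and it guessed a barrier from that. For the lengths, the forecaster expected C4 to be the more nucleophilic end of the dipole. It expected C6 to be the more electrophilic alkyne carbon because of the acetoxymethyl group, probably mistakenly, as that group tends to make the far carbon, C9, the more electrophilic one. The forecaster reasoned that C4-C6 should therefore be the more advanced of the two new bonds, and that N1-C9 should trail it. The forecaster judged that both distances would still be some way from their final bond lengths. The forecaster pictured the transition state as central between reactants and product.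

Now the calculation, beginning with the height of the barrier. Unless something else is named, barriers are counted from the complex of the two partners and given in free energy (harmonic, 1 M), in the gas phase, at ωB97M-V/def2-TZVP//B3LYP-D3(BJ)/def2-SVP. The climb can first be split between the two partners. The 20.3 kcal/mol of electronic energy to distort partner A, the 12.9 kcal/mol of electronic energy to distort partner B and the electronic interaction energy of -21.9 kcal/mol between them add up to the barrier of 11.3 kcal/mol in electronic energy above the separated molecules at B3LYP-D3(BJ)/def2-SVP in the gas phase. The electronic distortion energy of partner A at B3LYP-D3(BJ)/def2-SVP in the gas phase, 20.3 kcal/mol, is larger than that of partner B, 12.9 kcal/mol. For the step as the question poses it, the calculation gives a barrier that comes to 26.2 kcal/mol above the complex of the two partners, in free energy (harmonic, 1 M) at ωB97M-V/def2-TZVP//B3LYP-D3(BJ)/def2-SVP in the gas phase. The blind forecast of 25.0 kcal/mol for the barrier in free energy (harmonic, 1 M) above the complex of the two partners at ωB97M-V/def2-TZVP//B3LYP-D3(BJ)/def2-SVP in the gas phase turned out 1.2 kcal/mol too low, which counts as a hit. Over the whole step there is a -38.1 kcal/mol reaction energy between the minima at the two ends of the path, in free energy (harmonic, 1 M) at ωB97M-V/def2-TZVP//B3LYP-D3(BJ)/def2-SVP in the gas phase.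

The lengths come next, starting with the carbon-carbon bond in the making. The optimised structure has C4-C6 at 2.29 Å at the transition state, against C4-C6 at 1.50 Å at the product end of the path. The blind forecast of 2.25 Å for C4-C6 at the transition state turned out 0.04 Å too short, which counts as a hit. The new bond from nitrogen to carbon is the second length to look at. Here the saddle point shows N1-C9 at 2.19 Å, against N1-C9 at 1.43 Å at the product end of the path. The blind forecast of 2.55 Å for N1-C9 at the transition state turned out 0.36 Å too long.

What remains is the position of the saddle point on the path, and for that the bond orders are needed. Charges are IAO charges and bond orders are Wiberg bond orders in the IAO basis, at B3LYP-D3(BJ)/def2-SVP. The saddle point shows C4-C6 with a bond order of 0.27 at the transition state and N1-C9 with a bond order of 0.30. Among the bonds already present, the same structure shows C4-N2 with a bond order of 1.25, C6-C9 with a bond order of 2.45 and N2-N1 with a bond order of 2.26. C4-C6 has covered 28% of the way to its product bond order, and N1-C9 has covered 27% of the way to its product bond order. C4-C6 and N1-C9 are about equally far along at the transition state, with a synchronicity of 0.99 at the transition state. The two forming bonds have made 27% of their change in bond order on average at the transition state. Along the path the bonds change in one stage. On the position along the path, the blind forecast that the transition state would be central does not hold: the saddle point is early.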